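How far along its path does the saddle point of this step lie: `Br[C:2]#[N+:1][O-:6].COC[C:9](C(=O)OC)=[CH2:7]>>COC[C@@:9]1(C(=O)OC)[O:6][N:1]=[C:2](Br)[CH2:7]1`?

Two bonds have to be made, C2-C7 and O6-C9, while C2-N1 drops to a double bond and C7-C9 drops to a single bond in the same step.

As drawn, from left to right, this step is a 1,3-dipolar cycloaddition of a nitrile oxide to an alkene.

Take the two molecules in turn. The nitrile oxide `[O-:6][N+:1]#[C:2]Br` is a chain of four atoms: bromine, C2, N1 and O6. C2 carries the bromine and has a triple bond to N1. N1 bears a formal positive charge and O6 a formal negative charge. The bromine is the one substituent here, and it sits directly on the reacting atom C2.

The alkene `[CH2:7]=[C:9](COC)C(=O)OC` has its double bond between C7 and C9. C7 is a bare methylene end with two hydrogens. C9 is the substituted end and carries two groups: a methyl ester group, bonded through its carbonyl carbon, and a methoxymethyl group, bonded through its methylene carbon. The ether oxygen of that group stands one atom away from C9.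

Now read the pairing off the labels. The new bond C2-C7 links the carbon that bears the bromine to the methylene end of the alkene. The new bond O6-C9 links the oxygen to the end that bears the two groups.

In the product `COC[C@:9]1(C(=O)OC)[CH2:7][C:2](Br)=[N:1][O:6]1` the atoms O6, N1, C2, C7 and C9 make up a five-membered ring. O6 is bonded to N1 and to C9. C2 keeps its bromine and has a double bond to N1. C7 is a ring methylene between C2 and C9. C9 is bonded to four carbon or oxygen atoms: O6, C7, the ester carbon and the methylene carbon of the methoxymethyl group. The formal charges on N1 and O6 are gone from the drawn product.

The path through this step was followed from its saddle point down to both ends. At the saddle point the reacting atoms C2, C7, C9, O6 and N1 form a ring of five atoms.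

How far a bond has come means the share that it has made of its change in Wiberg bond order between the path's two ends; energies are electronic, at B3LYP-D3(BJ)/def2-SVP, in the gas phase, counted from the complex of the two partners. The step has a barrier of 10.3 kcal/mol and a reaction energy of -41.9 kcal/mol. The saddle point has C2-C7 at 2.25 Å (bond order 0.26) and O6-C9 at 2.48 Å (bond order 0.14). On the mean the two forming bonds have come 21% of their way at the saddle point; the 1,461 steps of its class computed alike show a median of 26%, eight of ten between 21% and 31%: this step lies at the lower edge of that span, within a point of its end. Halved at the median of their reaction energies, -34.6 kcal/mol, these steps show a median of 24% at the saddle points of the more downhill half and of 29% in the other half: in this class the bonds have come less far at the saddle points of the more downhill steps; this step is of the more downhill half. Over 87 classes computed alike the classes' saddle points lie at a median of 27% in the most downhill third of the classes, by their median reaction energies (-107.9 kcal/mol to -31.5 kcal/mol), of 39% in the middle third and of 51% in the third at the uphill end (-9.5 kcal/mol to +39.7 kcal/mol); this step's class, at -34.6 kcal/mol, stands in the first third; for related steps textbooks know this direction, the more downhill the earlier the saddle point, as the Hammond postulate. A next step of this step's class has 5 points to allow for around the class's median: eight of ten or more of its steps keep within that; less far the more downhill that next step is. This step's reaction energy is better taken from ωB97M-V/def2-TZVP, which on the same geometries gives -51.1 kcal/mol. At ωB97M-V/def2-TZVP the median reaction energy for this step's class would be about -45 kcal/mol in place of -34.6 kcal/mol.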